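The forecaster thought first of a four-membered arrangement: it pictured the amino nitrogen reaching across to the ketone carbon while the enamine carbon lets it go. The forecaster reasoned that breaking two sigma bonds and making one inside so small a ring should give poor orbital overlap, and that this should carry a heavy cost. The forecaster argued that the reactant's push-pull delocalisation, from the amino group through the double bond into the ketone, would be given up. The forecaster judged that one product would be well stabilised as an amide, while the hydroxyalkyne product was thought to be poorly stabilised. From that energy balance the forecaster inferred that the transition state should look like the products. The forecaster held that the ketone carbon would be a reasonable electrophile, so it expected the new bond to nitrogen to be only a little stretched beyond a normal single bond. The old bond to nitrogen was expected to be stretched beyond its reactant length but still partly in place. The forecaster assumed that the carbon-carbon single bond to the acetyl group would be strong, and that rupturing it would add to the barrier.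

Now my own reading of the drawn structures, for later. The reactant is `C[C:1](=O)/[C:8](O)=[C:9](/C)[NH2:2]`. The products are `C[C:1](=O)[NH2:2]` and `C[C:9]#[C:8]O`. C1 is the ketone carbon, C8 carries the hydroxyl group, C9 carries a methyl group and N2. Between the two sides C1-N2 forms, C8-C1 breaks and C9-N2 breaks. The drawn double bond between C8 and C9 is a triple bond in the product. The reacting atoms C1, C8, C9 and N2 make a ring of four atoms at the saddle point.

Geometry next. The calculation gives C1-N2 at 1.53 Å and C8-C1 at 1.66 Å and C9-N2 at 2.18 Å at the transition state. For what follows, note that charges are IAO charges and bond orders are Wiberg bond orders in the IAO basis, at B3LYP-D3(BJ)/def2-SVP on the data set's geometries. The calculation puts a C1-N2 bond order of 0.86 at the transition state beside a C9-N2 bond order of 0.30. On the two breaking bonds: the bond order of C9-N2 at the transition state, 0.30, is smaller than that of C8-C1, 0.67. For the carbon-carbon bond of the alkyne to be, the calculation gives a C8-C9 bond order of 1.94 at the transition state. On how far each has come: C1-N2 stands at 70% of its change in bond order, and C9-N2 stands at 74% of its change in bond order. For the acetyl bond, C8-C1 stands at 37% of its change in bond order. Over the set, on average the three forming and breaking bonds stand at 60% of their change in bond order. The charges the calculation gives are 0.38 e on C1 and -0.51 e on N2.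

Now the energies. A note on convention: energies are given in electronic energy at B3LYP-D3/TZVP in the gas phase, unless something else is named, and a barrier is counted from the reactant as the data set optimised it on its own. The energies are the RGD1 data set's own, at B3LYP-D3/TZVP; the set assigned the saddle point to this reaction with a trained classifier and reports no path followed from it at a DFT level; bond orders and charges are ours, at B3LYP-D3(BJ)/def2-SVP on the data set's geometries. The calculation gives a barrier of 80.8 kcal/mol in electronic energy at B3LYP-D3/TZVP in the gas phase (above the reactant as the data set optimised it on its own). Between the two sides it gives a reaction energy of 36.7 kcal/mol in electronic energy at B3LYP-D3/TZVP in the gas phase (between the molecules of the two sides, each as the data set optimised it on its own). For the back reaction it gives a reverse barrier of 44.1 kcal/mol in electronic energy at B3LYP-D3/TZVP in the gas phase (above the separate products, each as the data set optimised it on its own).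

Verdicts, item by item. On the height: the blind forecast of 55.0 kcal/mol for the barrier in electronic energy at B3LYP-D3/TZVP in the gas phase (above the reactant as the data set optimised it on its own) came out 25.8 kcal/mol too low. On the look of the saddle point: the blind forecast that the transition state would be late holds: the saddle point is late. On the forming bond: the blind forecast of 1.65 Å for C1-N2 at the transition state came out 0.12 Å too long, which counts as a hit. On the breaking bond to nitrogen: the forecast of 1.80 Å for C9-N2 came out 0.38 Å too short.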